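A: Start from the drawing, `[H]/N=[C:4](\N=C)[C:8](=[O:6])[CH:9](C)C`. C8 is a ketone carbon, double-bonded to O6. On one side it holds C4, on the other C9. C4 is an imine carbon that also carries a second nitrogen, and that nitrogen ends in a methylene group. C9 is the central carbon of an isopropyl group, with two methyl groups and one hydrogen.

B: And the products?

A: `[O+:6]#[C-:8]` and `[H]/N=[C:4](\N=C)[CH:9](C)C`. The carbonyl unit leaves as carbon monoxide, and the isopropyl carbon ends up on the imine carbon. Reading that as bonds: C9-C8 breaks, C8-C4 breaks, C9-C4 forms. C4, C8 and C9 make a three-membered ring at the transition state, with O6 outside it.

B: Then I have three questions. In which order do the three bonds change? Where on the path does the transition state lie? How high is it?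

A: Two conventions before any number. In what we say, by bond order is meant the Wiberg bond order in the IAO basis. Also, the level is B3LYP-D3(BJ)/def2-SVP in the gas phase and the energies are given in electronic energy, unless something else is named; a barrier is counted from the minimum at the reactant end of the path.

B: Take a point near the reactant end. I want to see where C9 stands relative to its old partner C8 and its new partner C4.

A: In the calculation, at 25% of the stretch of the path in which the bonds change the electronic energy at B3LYP-D3(BJ)/def2-SVP in the gas phase is 65.1 kcal/mol above the minimum at the reactant end of the path, with C9-C4 at 2.32 Å (bond order 0.12), C9-C8 at 2.12 Å (0.50), C8-C4 at 1.43 Å (1.08).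

B: Now the top of the path. Where is it?

A: By the computed path, the transition state lies at 44% of the stretch of the path in which the bonds change. Its shape there is this: at 44% of the stretch of the path in which the bonds change the electronic energy at B3LYP-D3(BJ)/def2-SVP in the gas phase is 80.1 kcal/mol above the minimum at the reactant end of the path, with C9-C4 at 2.15 Å (bond order 0.30), C9-C8 at 2.34 Å (0.28), C8-C4 at 1.47 Å (1.03).

B: How does that position count against the bond changes as a whole?

A: Judged by how far the bond changes have come, the transition state is early.

B: The height, then, stated as a barrier.

A: The path's own level gives an 80.1 kcal/mol barrier in electronic energy above the minimum at the reactant end of the path at B3LYP-D3(BJ)/def2-SVP in the gas phase. A single-point energy on the same geometries yields an 82.9 kcal/mol barrier in electronic energy above the minimum at the reactant end of the path at ωB97M-V/def2-TZVP//B3LYP-D3(BJ)/def2-SVP in the gas phase.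

B: On to the sequence. What of the migrating carbon's two bonds?

A: Along the path C9-C8 changes before C9-C4.

B: And the bond that holds the carbonyl carbon to the imine carbon?

A: Along the path C8-C4 lags behind C9-C4. For the whole course, along the path the bonds change in one stage.

B: Then close with the product end. What to look at is whether carbon monoxide is still attached to C4, and how C9 sits on C4.

A: There, at 97% of the stretch of the path in which the bonds change the electronic energy at B3LYP-D3(BJ)/def2-SVP in the gas phase is 26.9 kcal/mol above the minimum at the reactant end of the path, with C9-C4 at 1.55 Å (bond order 0.93), C9-C8 at 2.70 Å (0.01), C8-C4 at 2.21 Å (0.12).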